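`C[C:7](=[CH:5]/O)/[C:2](O)=[CH:4]\C`

Notes to self on the ring closure. The atoms where the bonds change are C5, C7, C2 and C4, and at the saddle point these reacting atoms form a ring of four atoms. The starting material is `C[C:7](=[CH:5]/O)/[C:2](O)=[CH:4]\C`. Reading along the chain: C5 carries a hydroxyl group and a hydrogen and is drawn double-bonded to C7; C7 carries a methyl group and is drawn single-bonded to C2; C2 carries the other hydroxyl group and is drawn double-bonded to C4; C4 carries a methyl group and a hydrogen. That is a conjugated four-carbon unit with C5 and C4 as its two ends.

The product is `C[C:7]1=[C:2](O)[C@H:4](C)[C@H:5]1O`. The two ends are now joined, so C5-C4 forms. In the drawn structures C7-C5 drops to a single bond. C2-C4 drops to a single bond as well. C2-C7 rises to a double bond. One bond forms and nothing breaks outright. C4 and C5 each end up as a stereocentre, C4 with its methyl group and C5 with its hydroxyl group. The whole step in one line: `C[C:7](=[CH:5]/O)/[C:2](O)=[CH:4]\C>>C[C:7]1=[C:2](O)[C@H:4](C)[C@H:5]1O`.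

The saddle point and the minima on both sides were optimised at B3LYP-D3(BJ)/def2-SVP; the other levels are single points on those same structures. Convention for everything below: energies are given in electronic energy at B3LYP-D3(BJ)/def2-SVP in the gas phase, unless something else is named, and a barrier is counted from the minimum at the reactant end of the path.

Questions I want answered for later. How high is the barrier for closing this chain? By how much does the number differ when the level is changed? What does the dispersion term do by itself?

Shifts before the absolute values, taking the dispersion term, then the two levels with the other basis set. On the dispersion term, at B3LYP-D3(BJ)/def2-SVP, in electronic energy, the D3(BJ) dispersion term moves the barrier, counted from the minimum at the reactant end of the path, by 0.1 kcal/mol, which counts as about the same. Next level: set against B3LYP-D3(BJ)/def2-SVP, M06-2X/def2-TZVP//B3LYP-D3(BJ)/def2-SVP raises the barrier, counted from the minimum at the reactant end of the path, by 4.2 kcal/mol, both in electronic energy in the gas phase. And the remaining one: set against B3LYP-D3(BJ)/def2-SVP, ωB97M-V/def2-TZVP//B3LYP-D3(BJ)/def2-SVP raises the barrier, counted from the minimum at the reactant end of the path, by 2.3 kcal/mol, both in electronic energy in the gas phase.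

Now the barriers themselves, in the same order of levels. For this ring closure, with the saddle point and the minima on both sides kept as optimised at B3LYP-D3(BJ)/def2-SVP, the barrier in electronic energy above the minimum at the reactant end of the path in the gas phase comes to 50.3 kcal/mol at B3LYP-D3(BJ)/def2-SVP, 50.4 kcal/mol at B3LYP/def2-SVP, 54.5 kcal/mol at M06-2X/def2-TZVP and 52.6 kcal/mol at ωB97M-V/def2-TZVP.

Reaction energies get their own paragraph. What lies between the open chain and the closed product? At the geometry's own level the computed result is a reaction energy in electronic energy between the minima at the two ends of the path at B3LYP-D3(BJ)/def2-SVP in the gas phase that comes to 7.0 kcal/mol. Leaving the dispersion term aside, there is a reaction energy in electronic energy between the minima at the two ends of the path at B3LYP/def2-SVP//B3LYP-D3(BJ)/def2-SVP in the gas phase that comes to 6.2 kcal/mol. The third entry is a reaction energy in electronic energy between the minima at the two ends of the path at M06-2X/def2-TZVP//B3LYP-D3(BJ)/def2-SVP in the gas phase that comes to 5.7 kcal/mol. The fourth entry is a reaction energy in electronic energy between the minima at the two ends of the path at ωB97M-V/def2-TZVP//B3LYP-D3(BJ)/def2-SVP in the gas phase that comes to 3.7 kcal/mol.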